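Let us start with what is drawn. The reactant is `[H]/N=N/C(N)O`, and with labels it reads `[H]/[N:2]=[N:6]/[CH:5]([OH:9])[NH2:7]`. C5 is the hub of the molecule. It carries a hydroxyl group through O9, an amino group through N7, and the azo unit through N6. N6 is doubly bonded to the terminal nitrogen N2, which bears one hydrogen of its own. H7 is one of the two hydrogens on N7. The product is `[H]/[N:7]=[CH:5]/[N:6]([NH2:2])[OH:9]`. There the hydroxyl group sits on N6, the terminal nitrogen N2 has become an amino group, and N7 is an imine nitrogen on C5.

Reading one drawing against the other gives us the list of changes. N2-H7 forms and N6-O9 forms. N7-H7 breaks and C5-O9 breaks. C5-N7 rises to a double bond, and N6-N2 drops to a single bond. At the transition state the reacting atoms form a ring of six atoms.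

What would one expect from the structures alone? The forecaster reasoned that the shift of the hydroxyl oxygen from carbon to the neighbouring nitrogen should be the difficult, leading motion. It reasoned that a new bond at N6 would push electron density onto N2, and that N2 would only then pull H7 away from N7. The hydrogen transfer was thought to trail as a consequence of the oxygen shift, so the forecaster expected two successive stages under one saddle point. With the oxygen on its way and the hydrogen still on N7, the forecaster judged that the saddle point should be central. The forecaster also expected a costly climb, arguing that a three-centre oxygen bridge and charge separation in a neutral molecule would both have to be paid for.

Now we walk the path from the reactant end. We write two conventions on the board: unless something else is named, an energy here is an electronic energy at B3LYP-D3(BJ)/def2-SVP in the gas phase, and a barrier is counted from the minimum at the reactant end of the path; and by bond order is meant the Wiberg bond order in the IAO basis.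

We look at the hydrogen and at the oxygen side by side, at a point on the way up: 24% into the stretch of the path in which the bonds change, the electronic energy at B3LYP-D3(BJ)/def2-SVP in the gas phase stands at 45.7 kcal/mol above the minimum at the reactant end of the path; N2-H7 is 1.20 Å long (bond order 0.53), N6-O9 is 2.05 Å long (0.19), N7-H7 is 1.45 Å long (0.36), C5-O9 is 1.58 Å long (0.70).

As for the sequence of the two events, the blind forecast that N6-O9 would change before N7-H7 along the path does not hold: along the path N7-H7 changes before N6-O9. The two bonds to H7 can be asked about as a pair, and here along the path N7-H7 and N2-H7 change together. Regarding the number of phases in this motion, the blind forecast that the path would run in two stages does not hold: the path has a single stage.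

Where is the top? In the calculation the transition state lies at 42% of the stretch of the path in which the bonds change. The blind forecast that the transition state would be central does not hold: judged by how far the bond changes have come, the transition state is late.

How high is it? The path itself shows a barrier of 50.9 kcal/mol in electronic energy above the minimum at the reactant end of the path at B3LYP-D3(BJ)/def2-SVP in the gas phase. A single-point energy on the same geometries yields a barrier of 56.3 kcal/mol in electronic energy above the minimum at the reactant end of the path at ωB97M-V/def2-TZVP//B3LYP-D3(BJ)/def2-SVP in the gas phase. On the height, the blind forecast of 52.0 kcal/mol for the barrier in electronic energy above the minimum at the reactant end of the path at B3LYP-D3(BJ)/def2-SVP in the gas phase came out 1.1 kcal/mol too high, which counts as a hit.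

What remains is the oxygen's arrival at N6, and we check the same four bonds near the product end, where 98% into the stretch of the path in which the bonds change, the electronic energy at B3LYP-D3(BJ)/def2-SVP in the gas phase stands at 35.4 kcal/mol above the minimum at the reactant end of the path; N2-H7 is 1.02 Å long (bond order 0.88), N6-O9 is 1.56 Å long (0.81), N7-H7 is 2.26 Å long (0.02), C5-O9 is 2.16 Å long (0.06).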